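The bonds of `CC(=O)[N:5]1[CH2:7][CH:2]=[C:3]1c1ccc([N+](=O)[O-])cc1>>CC(=O)/[N:5]=[C:3](\c1ccc([N+](=O)[O-])cc1)[CH:2]=[CH2:7]` are where we begin. N5-C7 breaks. N5-C3 rises to a double bond, C3-C2 drops to a single bond, and C2-C7 rises to a double bond. Can you see all of that in the drawing? Follow the atoms round: N5, C3, C2 and C7 are ring atoms on the left, and on the right they stand in one open chain, with N5 still carrying its acetyl group and C3 still carrying the para-nitrophenyl group. The four-membered ring of the reactant is gone in the product.

As drawn, from left to right, this step is a ring opening of N-acyl-2-azetines to N-acyl-1-azadienes.

What do you want to know about this step? How high is the pass between the two minima? Does that height stay put when you change the method of calculation? And where does the path end, compared with where it began? Notice that I said the height, as if there were just one. One saddle point can carry several barriers, all of them correct. A barrier needs its convention beside it. For this lecture, unless the sentence names something else, read every energy as electronic energy at ωB97M-V/def2-TZVP on geometries from B3LYP-D3(BJ)/def2-SVP in the gas phase and every barrier as measured from the reactant at its lowest located minimum.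

How high, then? For our step the calculation gives a barrier of 38.3 kcal/mol in electronic energy above the reactant at its lowest located minimum at ωB97M-V/def2-TZVP//B3LYP-D3(BJ)/def2-SVP in the gas phase.

Now turn to the method of calculation. What happens to the number? The barrier in electronic energy above the reactant at its lowest located minimum in the gas phase, always with the saddle point and the minima on both sides as optimised at B3LYP-D3(BJ)/def2-SVP, comes to 36.5 kcal/mol at B3LYP-D3(BJ)/def2-SVP, 34.6 kcal/mol at B3LYP-D3(BJ)/6-31G(d), 40.3 kcal/mol at M06-2X/def2-TZVP, 39.4 kcal/mol at ωB97X-D/6-311+G(d,p) and 38.3 kcal/mol at ωB97M-V/def2-TZVP.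

Which way does each entry move against the level that supplied the structures? Take them one at a time. Set against B3LYP-D3(BJ)/def2-SVP, B3LYP-D3(BJ)/6-31G(d)//B3LYP-D3(BJ)/def2-SVP lowers the barrier, counted from the reactant at its lowest located minimum, by 1.9 kcal/mol; both barriers are in electronic energy in the gas phase. Next, set against B3LYP-D3(BJ)/def2-SVP, M06-2X/def2-TZVP//B3LYP-D3(BJ)/def2-SVP raises the barrier, counted from the reactant at its lowest located minimum, by 3.8 kcal/mol; both barriers are in electronic energy in the gas phase. Then, set against B3LYP-D3(BJ)/def2-SVP, ωB97X-D/6-311+G(d,p)//B3LYP-D3(BJ)/def2-SVP raises the barrier, counted from the reactant at its lowest located minimum, by 2.9 kcal/mol; both barriers are in electronic energy in the gas phase.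

Where does the step lead? The path ends with a reaction energy of -5.8 kcal/mol in electronic energy between the minima at the two ends of the path at B3LYP-D3(BJ)/def2-SVP in the gas phase. The step shows a reaction energy of -7.1 kcal/mol in electronic energy between the minima at the two ends of the path at ωB97M-V/def2-TZVP//B3LYP-D3(BJ)/def2-SVP in the gas phase.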